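`C[N:3]=[N+:4]=[N-:1].COC(=O)C[C:8]#[C:2]C`

Let us begin with the ring of five atoms in which the bonds change: N3, N4 and N1 from the azide, C2 and C8 from the alkyne. Here is the whole step on the board: `C[N:3]=[N+:4]=[N-:1].COC(=O)C[C:8]#[C:2]C>>COC(=O)C[c:8]1[n:1][n:4][n:3](C)[c:2]1C`. The step drawn here, read from left to right, is a 1,3-dipolar cycloaddition of an azide to an alkyne.

Now we read the two molecules atom by atom. In `C[N:3]=[N+:4]=[N-:1]` a methyl group stands on N3, N4 carries the formal positive charge, and N1, at the open end of the chain, carries the formal negative charge. In `COC(=O)C[C:8]#[C:2]C` C2 bears a methyl group, and C8 bears a methylene group joined to the ester group. Two bonds form. N3-C2 joins the nitrogen with the methyl group to the carbon with the methyl group, and N1-C8 joins the open end of the azide to the carbon that bears the methylene group. In `COC(=O)C[c:8]1[n:1][n:4][n:3](C)[c:2]1C` the five atoms stand in one ring, with a methyl group on N3, a methyl group on C2 and the methylene group on C8. C2-C8 is a triple bond on the left and a ring bond on the right. N3-N4 and N4-N1 are double bonds on the left and ring bonds on the right.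

Two conventions go in the corner of the board. Unless the sentence names something else, read every energy as electronic energy at B3LYP-D3(BJ)/def2-SVP in the gas phase and every barrier as measured from the complex of the two partners. By bond order is meant the Wiberg bond order in the IAO basis, by charge the IAO charge.

The atoms to watch are N3 and C2, and N1 and C8, the two pairs that end up bonded. 4% into the stretch of the path in which the bonds change, the electronic energy at B3LYP-D3(BJ)/def2-SVP in the gas phase stands at 15.5 kcal/mol above the complex of the two partners; N3-C2 is 2.49 Å long (bond order 0.07), N1-C8 is 2.48 Å long (0.08).

Where does the transition state lie? 28% of the stretch of the path in which the bonds change lies before the transition state.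

How high does it stand on the profile? The calculation gives a barrier of 19.5 kcal/mol in electronic energy above the complex of the two partners at B3LYP-D3(BJ)/def2-SVP in the gas phase. Beside that we set a barrier of 23.6 kcal/mol in electronic energy above the complex of the two partners at ωB97M-V/def2-TZVP//B3LYP-D3(BJ)/def2-SVP in the gas phase.

How far have the two forming bonds come there? The two forming bonds have made 20% of their change in bond order at the transition state, on average: by that measure (under 40% early, over 60% late) it is early; where it lies on the way, in per cent of the stretch, is another measure. Along the path the bonds change in one stage.

How long are N3-C2 and N1-C8 near the close of the stretch? 97% into the stretch of the path in which the bonds change, the electronic energy at B3LYP-D3(BJ)/def2-SVP in the gas phase stands at 49.2 kcal/mol below the complex of the two partners; N3-C2 is 1.48 Å long (bond order 1.15), N1-C8 is 1.40 Å long (1.26). The point at 97% of that stretch is not the path's end: its energy stands 21.7 kcal/mol above the minimum at the product end of the path. We write down a reaction energy that comes to -70.9 kcal/mol in electronic energy between the minima at the two ends of the path at B3LYP-D3(BJ)/def2-SVP in the gas phase.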